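Let us start with what stands on the board. The diene is `Cl[c:8]1[cH:7][cH:4][cH:2]o1`, a five-membered ring with an oxygen between C8 and C2. C8 carries the chlorine, and C2, C4 and C7 each carry a hydrogen. The partner is `C/[CH:9]=[CH:1]/C#N`: C9 bears the methyl group and C1 bears the cyano group. Two bonds form, C8-C1 and C2-C9, so the chlorine-bearing carbon is joined to the cyano-bearing one. In the same step C7-C4 rises to a double bond, and C8-C7, C4-C2 and C1-C9 drop to single bonds. The reacting atoms form a ring of six at the transition state, and the path we look at is the exo one. The product `C[C@@H]1[C@@H]2C=C[C@@](Cl)(O2)[C@H]1C#N` keeps the oxygen as a bridge.

How high would we put the climb from the drawing alone? The forecaster reasoned that the cyano group should help the dienophile, while the methyl group was thought to work slightly against it. It thought that the chlorine would neither help nor hurt the diene much. The forecaster argued that the furan ring gives up its special stabilisation on reacting, so the barrier should sit above that of a plain butadiene. It reasoned that this same cost, with a strained bicyclic product, should leave the reaction only mildly exothermic.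

Now we need a convention: barriers are counted from the separated molecules; unless something else is named they are given in electronic energy, in the gas phase, at ωB97M-V/def2-TZVP//B3LYP-D3(BJ)/def2-SVP. For the saddle point we then write down a 22.2 kcal/mol barrier in electronic energy above the separated molecules at ωB97M-V/def2-TZVP//B3LYP-D3(BJ)/def2-SVP in the gas phase. The blind forecast of 22.0 kcal/mol for the barrier in electronic energy above the separated molecules at ωB97M-V/def2-TZVP//B3LYP-D3(BJ)/def2-SVP in the gas phase was 0.2 kcal/mol too low, which counts as a hit. On the energy of the reaction as a whole, the blind forecast of -11.0 kcal/mol for the reaction energy in electronic energy between the separate, relaxed molecules of the two sides at ωB97M-V/def2-TZVP//B3LYP-D3(BJ)/def2-SVP in the gas phase was 2.3 kcal/mol too high.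

Next we walk through the kinds of energy. With the vibrations in, going from electronic energy to electronic energy with zero-point energy at B3LYP-D3(BJ)/def2-SVP in the gas phase raises the barrier, counted from the separated molecules, by 1.4 kcal/mol. The enthalpy of activation is the difference in heat content between the saddle point and the starting molecules, thermal terms included. For our case, going from electronic energy to enthalpy at B3LYP-D3(BJ)/def2-SVP in the gas phase moves the barrier, counted from the separated molecules, by 0.6 kcal/mol, which counts as about the same. The free energy is the next column, where going from electronic energy to free energy (harmonic, 1 atm) at B3LYP-D3(BJ)/def2-SVP in the gas phase raises the barrier, counted from the separated molecules, by 14.7 kcal/mol. With the other treatment of the low modes, going from electronic energy to free energy (low modes after Grimme, 1 atm) at B3LYP-D3(BJ)/def2-SVP in the gas phase raises the barrier, counted from the separated molecules, by 15.0 kcal/mol. Changing the standard state leaves us with a 35.0 kcal/mol barrier in free energy (harmonic, 1 M) above the separated molecules at ωB97M-V/def2-TZVP//B3LYP-D3(BJ)/def2-SVP in the gas phase.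

Finally we keep the geometries and change the level: on the geometries optimised at B3LYP-D3(BJ)/def2-SVP, the saddle point's and those of the minima on both sides, the barrier in electronic energy above the separated molecules in the gas phase comes to 18.2 kcal/mol at B3LYP-D3(BJ)/def2-SVP, 17.9 kcal/mol at B3LYP-D3(BJ)/6-31G(d), 19.7 kcal/mol at M06-2X/6-311+G(d,p), 14.8 kcal/mol at PBE0-D3(BJ)/def2-SVP and 22.2 kcal/mol at ωB97M-V/def2-TZVP.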